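Let us begin at the reactant end of the path, before any bond has started to change, and take the reaction as drawn: `Clc1cccc(-c2ccc[c:8]([N:6]=[N+:3]=[N-:9])[n:2]2)c1>>Clc1cccc(-c2ccc[c:8]3[n:6][n:3][n:9][n:2]23)c1`. As drawn, from left to right, this step is an azide-tetrazole ring closure.

What do you have on the left? You have `[N-:9]=[N+:3]=[N:6][c:8]1cccc(-c2cccc(Cl)c2)[n:2]1`, one molecule on its own, with no partner to meet. Its core is a pyridine ring of six atoms, five carbons and one nitrogen. Read round that ring from the ring nitrogen, N2. On one side of N2 stands C8, and C8 carries the azide group, a chain of three nitrogens. N6 is the chain's nitrogen bonded to C8, N3 stands in the middle with a formal positive charge, and N9 is the free end with a formal negative charge. What sits on the other side of N2? A ring carbon that bears a chlorophenyl group, whose chlorine stands meta to the bond between the two rings. The ring carbon on the far side of C8 carries a plain hydrogen.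

Now look at the right side, `Clc1cccc(-c2cccc3nnnn23)c1`. How many rings does the core have there? Two: the six-membered ring is still present, and a five-membered ring of one carbon and four nitrogens shares an edge with it. The chlorophenyl group has stayed on its carbon.

Which bond makes the new ring? N2-N9 forms: the free end of the azide chain joins the ring nitrogen. That is the one new bond of this step, and no bond breaks, and every atom on the left appears on the right. What about the bonds along the chain? C8-N6, drawn single on the left, gains double-bond character. N3-N9, drawn double on the left, is a bond of the new ring on the right. The two formal charges of the azide group are gone from the drawing of the product. N2 now has three ring bonds: one to C8, one to N9 and one to the carbon bearing the chlorophenyl group.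

How far a bond has come means the share that it has made of its change in Wiberg bond order between the path's two ends; energies are electronic, at B3LYP-D3(BJ)/def2-SVP, in the gas phase, counted from the minimum at the reactant end of the path. The step has a barrier of 20.9 kcal/mol and a reaction energy of +3.5 kcal/mol. The saddle point has N2-N9 at 1.96 Å (bond order 0.47). The 382 steps of its class, computed alike, have a median of 36% for how far the forming bond has come at the saddle point, and eight of ten lie between 23% and 39%; here it is 39%: this step lies at the upper edge of that span. Halved at the median of their reaction energies, +0.9 kcal/mol, these steps show a median of 25% at the saddle points of the half with the lower reaction energies and of 38% in the other half: in this class the bonds have come less far at the saddle points of the steps with the lower reaction energies; this step is of the half with the higher reaction energies. From class to class: of the 87 classes computed alike, the third whose median reaction energies are the most downhill (-107.9 kcal/mol to -31.5 kcal/mol) has its classes' saddle points at a median of 27%, the middle third 39%, the third at the uphill end (-9.5 kcal/mol to +39.7 kcal/mol) 51%; this step's class, at +0.9 kcal/mol, is of the last third; for related steps textbooks know this direction, the more downhill the earlier the saddle point, as the Hammond postulate. This step's reaction energy is better taken from ωB97M-V/def2-TZVP, which on the same geometries gives -2.5 kcal/mol. In electronic energy the step is therefore downhill, not uphill. At ωB97M-V/def2-TZVP the median reaction energy for this step's class would be about -5 kcal/mol in place of +0.9 kcal/mol, so over half of the steps counted for it are downhill, not uphill.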